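Start with me at the reactant end of the path, where every bond is still as drawn and you have two partners in front of you. Here is the whole step, with labels on the reacting atoms: `[CH2:3]=[O+:6][O-:5].COC(=O)O[CH:7]=[CH2:1]>>COC(=O)O[C@@H:7]1[CH2:3][O:6][O:5][CH2:1]1`.

Take the left partner. C3 is a methylene carbon, double-bonded to O6; O6 carries the formal positive charge and is singly bonded to O5, which carries the formal negative charge. You are looking at a chain of three atoms, C3, O6 and O5, with a charge on each of the two oxygens. Now the second partner. C7 and C1 are joined by a double bond, C1 is a methylene end, and C7 carries the methoxycarbonyloxy group. That group is drawn alike on both sides, so you can set it aside.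

Now read the right side of the drawing. C3 is bonded to C7, and O5 is bonded to C1. Two new bonds form, then: C3-C7 and O5-C1. C3-O6 drops to a single bond, and C7-C1 drops to a single bond. O6 and O5 stay bonded to each other, and both formal charges are gone. The product as drawn holds a five-membered ring with its two oxygens adjacent.

What do we call such a step? The step drawn here, read from left to right, is a 1,3-dipolar cycloaddition of a carbonyl oxide to an alkene.

You need two conventions in hand from here on. Unless something else is named, an energy here is an electronic energy at B3LYP-D3(BJ)/def2-SVP in the gas phase, and a barrier is counted from the complex of the two partners. Also, by bond order is meant the Wiberg bond order in the IAO basis, by charge the IAO charge.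

Keep your eye on C3-C7 and O5-C1: at 25% of the stretch of the path in which the bonds change the electronic energy at B3LYP-D3(BJ)/def2-SVP in the gas phase is 1.9 kcal/mol above the complex of the two partners, with C3-C7 at 2.42 Å (bond order 0.20), O5-C1 at 2.35 Å (0.20).

Where does the transition state lie? The transition state lies at 29% of the stretch of the path in which the bonds change.

How high does it stand? The calculation gives a 2.0 kcal/mol barrier in electronic energy above the complex of the two partners at B3LYP-D3(BJ)/def2-SVP in the gas phase, and beside it stands a 3.8 kcal/mol barrier in electronic energy above the complex of the two partners at ωB97M-V/def2-TZVP//B3LYP-D3(BJ)/def2-SVP in the gas phase. The transition state here has the exo shape.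

How far have the bond changes come there? Judged by how far the bond changes have come at the transition state, 21% on average (under 40% early, over 60% late), the transition state is early; the per cent of the stretch says where it lies on the way, which is another measure.

Along the path the bonds change in one stage.

Go back to C3-C7 and O5-C1: at 97% of the stretch of the path in which the bonds change the electronic energy at B3LYP-D3(BJ)/def2-SVP in the gas phase is 47.2 kcal/mol below the complex of the two partners, with C3-C7 at 1.63 Å (bond order 0.93), O5-C1 at 1.61 Å (0.89).

At 97% of that stretch the path is not yet at its end: the energy there lies 11.9 kcal/mol above the minimum at the product end of the path.

The calculation assigns the step a -59.1 kcal/mol reaction energy in electronic energy between the minima at the two ends of the path at B3LYP-D3(BJ)/def2-SVP in the gas phase.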